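Start with the drawing, and with what sits at the reacting atoms: `O=[C:3]=[CH:9]F.CCC(C)=[C:1]=[O:6]>>CC/C(C)=[C:1]1/[C@H:9](F)[C:3](=O)[O:6]1`. What does C9 carry? One hydrogen and one fluorine atom, and a double bond to C3. And C3? Besides C9 it has its own oxygen, an unlabelled atom, joined to it by a double bond. Now turn to the other molecule. C1 is the central carbon of a chain of two double bonds: on one side it has O6, on the other an unlabelled carbon. That neighbouring carbon carries a methyl group and an ethyl group. So the fluorine stands directly on a reacting atom, and the two alkyl groups stand one atom away from C1.

As drawn, from left to right, this step is a [2+2] cycloaddition of two ketenes to a 4-alkylidene beta-lactone (the diketene type).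

Which bonds change, then? Two bonds form, and each joins one molecule to the other. C9-C1 is a new bond between the carbon bearing fluorine and the central carbon of the other ketene. C3-O6 is a new bond between the central carbon of the fluorinated ketene and the oxygen of its partner. Does any bond break as drawn? None does. C9-C3 drops to a single bond, and C1-O6 drops to a single bond. Now look at what stays the same on both sides of the arrow. The carbon-oxygen double bond at C3 is there in the reactant and in the product. So is the carbon-carbon double bond from C1 to the atom with the methyl and ethyl groups.

What do you get from all this? The product holds a four-membered ring. Walk round it: C1, C9, C3, O6, and back to C1. What does each of these atoms carry now? C9 still has its hydrogen and its fluorine, and it is drawn as a stereocentre with one configuration. C3 is the carbonyl carbon of the lactone, bonded to the ring oxygen O6. O6 links C3 to C1, and C1 carries the exocyclic double bond to the carbon with the methyl and ethyl groups.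

A bond's progress is the share made of its change in Wiberg bond order from end to end of the path; the energies, electronic, in the gas phase, at B3LYP-D3(BJ)/def2-SVP, count from the complex of the two partners. The barrier comes to 18.8 kcal/mol, the reaction energy to -36.3 kcal/mol. At the saddle point C9-C1 measures 2.05 Å (bond order 0.35) and C3-O6 measures 2.17 Å (bond order 0.19). At the saddle point the two forming bonds have come 27% of their way on the mean; its class, 251 steps computed alike, has a median of 33%, with eight of ten from 26% to 44%: this step lies at the lower edge of that span. Cut in two at their median reaction energy, -30.8 kcal/mol, these steps part so: the more downhill half has its saddle points at a median of 28%, the other half at 39%: in this class the bonds have come less far at the saddle points of the more downhill steps; this step is of the more downhill half. Beside two other classes computed alike, from the most downhill on, each with its median reaction energy and the median of how far the bonds have come at its saddle points: 158 steps of the kind a 1,3-dipolar cycloaddition of an azimine to an alkyne: -51.5 kcal/mol, 30%; this step's own class, 251 steps: -30.8 kcal/mol, 33%; 45 steps of the kind a loss of dihydrogen from a cyclohexa-1,4-diene to an arene: -3.4 kcal/mol, 47%. Over the steps of this step's class the bond in C9-C1's place is the further along at the saddle point in 97 of every 100, the one in C3-O6's place in 0; in 3 the two are level or no call can be made; in this step C9-C1 is the further along.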